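`c1ccc([C:9]#[N+:6][S-:2])cc1.COC[C:4]#[CH:8]>>COC[c:4]1[s:2][n:6][c:9](-c2ccccc2)[cH:8]1`

`c1ccc([C:9]#[N+:6][S-:2])cc1.Cl[C:4]#[CH:8]>>Cl[c:4]1[s:2][n:6][c:9](-c2ccccc2)[cH:8]1`

The pair shown is made of two reactions of a single class: each time, from left to right as drawn, a 1,3-dipolar cycloaddition of a nitrile sulfide to an alkyne.

One group separates the two reactions: the methoxymethyl member carries a methoxymethyl group where the chloro member carries a chlorine atom. On the left-hand side of each stand two molecules. One is the same nitrile sulfide in both, with sulfur S2 on nitrogen N6 and N6 on C9, which bears a phenyl group. The other is an alkyne, with C4 triply bonded to C8 and a hydrogen on C8. On the right-hand side of each stands one molecule with a five-membered ring. That ring runs through S2, N6, C9, C8 and C4. The right-hand side has two bonds that the left-hand side has not: C9-C8 forms, joining the nitrile carbon to the alkyne carbon that bears hydrogen, and S2-C4 forms, joining sulfur to the other alkyne carbon. The triple bonds drawn at C9-N6 and C8-C4 are gone, and each of these atom pairs remains joined as a ring bond. The changed group sits directly on C4 on both sides: at an alkyne carbon on the left, at the ring carbon bonded to S2 on the right. In the methoxymethyl member its methylene carbon is the atom on C4, with the ether oxygen one atom beyond; in the chloro member chlorine itself is on C4.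

The four numbers rest on the structures optimised in the gas phase; which member has the lower, that is the more negative, reaction energy is said only for differences above 1.0 kcal/mol; the four reaction energies are electronic energies, computed at B3LYP-D3(BJ)/def2-SVP; both reaction energies are defined alike: the difference between the separate, relaxed molecules of the two sides, with the left-hand side subtracted.

The reaction energies in the gas phase are -81.8 kcal/mol (the methoxymethyl member) and -83.9 kcal/mol (the chloro member): the chloro member is lower in reaction energy by 2.1 kcal/mol.

In a conductor-like polarizable continuum model of toluene the reaction energy of the methoxymethyl member is -80.1 kcal/mol and that of the chloro member -82.2 kcal/mol, so that the chloro member lies 2.1 kcal/mol lower.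

On paper, the chloro member's reaction forwards and the methoxymethyl member's backwards add up to an exchange, whose energy is the chloro member's reaction energy less the methoxymethyl member's.

From the gas phase to the conductor-like model of toluene, +1.7 kcal/mol is the shift of the methoxymethyl member's reaction energy and +1.7 kcal/mol that of the chloro member's: the difference stays at -2.1 kcal/mol, the same to the tenth.

From 325 reactions of this class 434 pairs were formed and counted: the median sizes are 1.8 kcal/mol for the shift of a reaction energy and 0.2 kcal/mol for the change of a difference; in eight pairs out of ten the change stays at 0.5 kcal/mol or less; a lower member can be named in the gas phase in 229 pairs: in the conductor-like model of toluene the same member is lower in 209, the other in none, and the call is too close in 20; this pair was itself counted for the class.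

If a further pair from the class is to be judged, no correction is applied: the difference in the gas phase is taken over in the conductor-like model of toluene, and eight times out of ten that misses by 0.5 kcal/mol or less; the ranking is kept in 209 of 229 ranked pairs; a difference changes by 0.2 kcal/mol in the median, a reaction energy on its own shifts by 1.8 kcal/mol: at least twice as much; agreement between the two settings is counted; the accuracy of the continuum model is a separate matter.

In this pair the difference is the same to the tenth at both settings, within the rule's 0.5 kcal/mol; and the chloro member keeps the lower reaction energy from the gas phase to the conductor-like model of toluene.

How often such an estimate holds was counted on some computed cases of the class; for further cases it may hold less often.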